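`C[CH:6](C)[S:8][S@@:5](c1ccccc1Cl)=[O:1]`

C6 carries two methyl groups and the hydrogen H6, and it is bonded to S8. S8 is bonded to S5, which bears the oxygen O1 and an aryl ring with a chlorine on the carbon next to the point of attachment. The step is drawn as `C[CH:6](C)[S:8][S@@:5](c1ccccc1Cl)=[O:1]>>C[C:6](C)=[S:8].Clc1ccccc1[S:5][OH:1]`. The step drawn here, read from left to right, is a syn elimination of a thiosulfinate over five centres, giving a thiocarbonyl compound and a sulfenic acid. From the drawing, H6-O1 forms, H6-C6 breaks and S8-S5 breaks. In the same step C6-S8 rises to a double bond and S5-O1 drops to a single bond. At the transition state the reacting atoms form a ring of five atoms.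

The forecaster reasoned that the sulfur-sulfur bond was long and weak next to an oxidized sulfur. Stretching it should cost little. The forecaster judged that the ring with its longer bonds would allow a fairly linear hydrogen transfer. It reasoned that the two methyl groups on C6 would stabilize the forming double bond. The chlorine was thought to make S5 a better leaving group. These features were expected to ease the barrier. Against them, the forecaster argued that the new carbon-sulfur pi bond would be intrinsically weak. The gain from the oxygen-hydrogen bond was thought to be offset by the lost carbon-hydrogen and sulfur-sulfur bonds and by the weakened link between sulfur and oxygen. The forecaster concluded that the step would be uphill in electronic energy.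

Energies are given in electronic energy at ωB97M-V/def2-TZVP//B3LYP-D3(BJ)/def2-SVP in the gas phase and a barrier is counted from the reactant at its lowest located minimum, unless something else is named. For this saddle point the calculation gives a barrier of 28.3 kcal/mol in electronic energy above the reactant at its lowest located minimum at ωB97M-V/def2-TZVP//B3LYP-D3(BJ)/def2-SVP in the gas phase. The blind forecast of 28.0 kcal/mol for the barrier in electronic energy above the reactant at its lowest located minimum at ωB97M-V/def2-TZVP//B3LYP-D3(BJ)/def2-SVP in the gas phase came out 0.3 kcal/mol too low, which counts as a hit.

The next question is how far this number depends on the method. Keeping the structures of the saddle point and of the minima on both sides as B3LYP-D3(BJ)/def2-SVP gave them, the barrier in electronic energy above the reactant at its lowest located minimum in the gas phase is 16.4 kcal/mol at B3LYP-D3(BJ)/def2-SVP, 20.6 kcal/mol at B3LYP-D3(BJ)/6-31G(d), 24.9 kcal/mol at PBE0-D3(BJ)/def2-TZVP and 28.3 kcal/mol at ωB97M-V/def2-TZVP. Two of these values can also be read as shifts against the level of the geometry. With B3LYP-D3(BJ)/def2-SVP as the reference, B3LYP-D3(BJ)/6-31G(d)//B3LYP-D3(BJ)/def2-SVP gives a barrier, counted from the reactant at its lowest located minimum, that is 4.2 kcal/mol higher, in electronic energy in the gas phase. The second shift belongs to the other hybrid functional. With B3LYP-D3(BJ)/def2-SVP as the reference, PBE0-D3(BJ)/def2-TZVP//B3LYP-D3(BJ)/def2-SVP gives a barrier, counted from the reactant at its lowest located minimum, that is 8.5 kcal/mol higher, in electronic energy in the gas phase.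

The last variation places the molecule in a continuum medium, with two models for each of two solvents. For the first solvent, the barrier, counted from the reactant at its lowest located minimum, moves by 0.9 kcal/mol on the way from the gas phase into a conductor-like polarizable continuum model of acetonitrile, at B3LYP-D3(BJ)/def2-SVP, in electronic energy: the two values count as about the same. With the second model of that solvent, the barrier, counted from the reactant at its lowest located minimum, moves by 0.4 kcal/mol on the way from the gas phase into the SMD (solvation model based on density) continuum model of acetonitrile, at B3LYP-D3(BJ)/def2-SVP, in electronic energy: the two values count as about the same. The other solvent comes next, again with both models. The barrier, counted from the reactant at its lowest located minimum, moves by 0.5 kcal/mol on the way from the gas phase into a conductor-like polarizable continuum model of toluene, at B3LYP-D3(BJ)/def2-SVP, in electronic energy: the two values count as about the same. In the remaining case, the barrier, counted from the reactant at its lowest located minimum, moves by 0.0 kcal/mol on the way from the gas phase into the SMD (solvation model based on density) continuum model of toluene, at B3LYP-D3(BJ)/def2-SVP, in electronic energy: the two values count as about the same.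

What remains is where the step leads. The path ends with a reaction energy that comes to 6.0 kcal/mol in electronic energy between the minima at the two ends of the path at ωB97M-V/def2-TZVP//B3LYP-D3(BJ)/def2-SVP in the gas phase. Beside it stands a reaction energy that comes to -2.5 kcal/mol in electronic energy between the minima at the two ends of the path at B3LYP-D3(BJ)/def2-SVP in the gas phase. The calculation also has a reaction energy that comes to 14.9 kcal/mol in electronic energy between the separate, relaxed molecules of the two sides at ωB97M-V/def2-TZVP//B3LYP-D3(BJ)/def2-SVP in the gas phase. The blind forecast of 12.0 kcal/mol for the reaction energy in electronic energy between the separate, relaxed molecules of the two sides at ωB97M-V/def2-TZVP//B3LYP-D3(BJ)/def2-SVP in the gas phase came out 2.9 kcal/mol too low.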